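In `C=[C:3]1O[CH:2]=[CH:4][N:8]1C>>C=[C:3]1O[C@H:2]1/[CH:4]=[N:8]/C` the bond C3-C2 has to form and the bond N8-C3 has to break. The steps classed with this one are steps that start from one molecule, taken from two public data sets and computed anew; they share one pattern of bonds with it: a carbon-carbon bond forms, a carbon-nitrogen bond breaks, a carbon-nitrogen single bond becomes a double bond and a carbon-carbon double bond becomes a single bond. The sorting looks at the changing bonds and at which of them share an atom, at nothing beyond in the molecule; the members hold up to 10 non-hydrogen atoms. The reactant is a five-membered ring of C3, oxygen, C2, C4 and N8, with a double bond inside the ring between C2 and C4 and a second double bond outside it, from C3 to a methylene end. C3 is bonded to the ring oxygen, to N8 and to that methylene carbon, and it carries no hydrogen. C2 bears the ring oxygen and one hydrogen, C4 bears N8 and one hydrogen, and N8 carries a methyl group. C3 and C2 are both attached to the ring oxygen, so the new bond joins two neighbours of that one atom. In the same step, N8-C4 rises to a double bond and C2-C4 drops to a single bond. At the saddle point the reacting atoms C3, C2, C4 and N8 form a ring of four atoms. New in the product is a three-membered ring of C3, C2 and the oxygen. C2 is now a stereocentre that bears the imine carbon C4, and N8, with its methyl group, is the imine nitrogen. In this class one molecule passes through the saddle point; its barriers here are measured from the minimum at the reactant end of the path, at B3LYP-D3(BJ)/def2-SVP, gas phase, on that level's own geometries and harmonic frequencies. The energy that vibrations keep at absolute zero, the zero-point energy, differs between starting point and saddle point: that difference is added to the electronic barrier. This step has an electronic barrier of 85.6 kcal/mol; with zero-point energy it stands at 82.4 kcal/mol: a correction of -3.2 kcal/mol. Four in five of 194 counted steps of the class show a correction from -3.1 kcal/mol to -1.6 kcal/mol, median -2.3 kcal/mol; this step's correction lies under that range. The rule to carry over: electronic barrier less 2.3 kcal/mol gives the barrier with zero-point energy, within 0.8 kcal/mol for at least four in five counted steps. Tried on this step: 85.6 kcal/mol with 2.3 kcal/mol taken off comes to 83.3 kcal/mol; the calculation gives 82.4 kcal/mol: 0.9 kcal/mol off, outside the margin.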